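Student: If someone sees only the structures, how close can they get to what the calculation says about this ring closure?

The forecaster could see the structures and the bonds that change, but it could see no number from the calculation. Let us start where it started, with the step as drawn: `[CH2:1]=[NH+:8][CH2-:5].Clc1ccc([C:2]#[CH:7])cc1>>Clc1ccc([C:2]2=[CH:7][CH2:1][NH:8][CH2:5]2)cc1`.

As drawn, from left to right, this step is a 1,3-dipolar cycloaddition of an azomethine ylide to an alkyne.

Partner A is `[CH2:1]=[NH+:8][CH2-:5]`, which bears C1, C5 and N8, and partner B is `[CH:7]#[C:2]c1ccc(Cl)cc1`, which bears C2 and C7. Take the left side atom by atom. In partner A, C1 is doubly bonded to N8. N8 bears the positive charge and is singly bonded to C5, and C5 bears the negative charge. In partner B, C2 and C7 are joined by a triple bond. C2 carries the chlorophenyl ring and C7 carries a hydrogen. On the right side, C1, N8, C5, C2 and C7 make a ring of five atoms. Two bonds form, C1-C7 and C5-C2. C1-N8 drops to a single bond. C2 and C7 are joined by a double bond in the product, and the chlorophenyl ring stays on C2.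

Now follow the forecaster from those drawings. The forecaster judged partner A to be highly reactive. It concluded that the barrier should be low. Next came the two new bonds. The forecaster reasoned that bonding at C7 should be easier since C7 has no substituent. It reasoned that the aryl ring on C2 would stabilize the radical-like character developing there. It expected C1-C7 to be the shorter of the two forming bonds at the transition state. The forecaster reasoned that a strongly exothermic step with a low barrier should have an early transition state with long forming bonds.

With those expectations laid out, we can turn to the calculation. For everything that comes next, unless the sentence names something else, read every energy as electronic energy at ωB97M-V/def2-TZVP on geometries from B3LYP-D3(BJ)/def2-SVP in the gas phase and every barrier as measured from the complex of the two partners.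

How high is the step? The calculation gives a 3.8 kcal/mol barrier at ωB97M-V/def2-TZVP//B3LYP-D3(BJ)/def2-SVP in the gas phase, in electronic energy, above the complex of the two partners. The blind forecast of 9.0 kcal/mol for the barrier in electronic energy above the complex of the two partners at ωB97M-V/def2-TZVP//B3LYP-D3(BJ)/def2-SVP in the gas phase came out 5.2 kcal/mol too high. The path as a whole comes to a reaction energy of -84.5 kcal/mol at ωB97M-V/def2-TZVP//B3LYP-D3(BJ)/def2-SVP in the gas phase, in electronic energy, between the minima at the two ends of the path.

What do the partners pay on the way to the saddle point? Partner A needs 3.8 kcal/mol of electronic energy to distort partner A into its transition-state shape at B3LYP-D3(BJ)/def2-SVP in the gas phase. Partner B needs 4.7 kcal/mol of electronic energy to distort partner B into its transition-state shape at B3LYP-D3(BJ)/def2-SVP in the gas phase. Against these stands an electronic interaction energy of -10.3 kcal/mol between the two distorted partners at the transition state at B3LYP-D3(BJ)/def2-SVP in the gas phase.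

Let us look at the separate partners and their frontier orbitals. Partner A has the HOMO of partner A at -4.3 eV at B3LYP-D3(BJ)/def2-SVP and the LUMO of partner A at 0.1 eV at B3LYP-D3(BJ)/def2-SVP. Partner B has the HOMO of partner B at -6.5 eV at B3LYP-D3(BJ)/def2-SVP and the LUMO of partner B at -1.3 eV at B3LYP-D3(BJ)/def2-SVP. The gap from the HOMO of partner A to the LUMO of partner B at B3LYP-D3(BJ)/def2-SVP, 3.0 eV, is smaller than the gap from the HOMO of partner B to the LUMO of partner A at B3LYP-D3(BJ)/def2-SVP, 6.6 eV.

Now for the geometry of the saddle point, one forming bond at a time. The optimised structure has C1-C7 at 2.43 Å at the transition state. The forecast of 2.25 Å for C1-C7 came out 0.18 Å too short. Then comes C5-C2 at 2.64 Å. As to this second distance, the forecast of 2.55 Å for C5-C2 came out 0.09 Å too short, which counts as a hit. At the end of the path stand C1-C7 at 1.51 Å at the product end of the path and C5-C2 at 1.52 Å.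

How far have the bonds come at the saddle point? By bond order is meant the Wiberg bond order in the IAO basis, by charge the IAO charge, at B3LYP-D3(BJ)/def2-SVP. The forming bonds carry a C1-C7 bond order of 0.23 at the transition state and a C5-C2 bond order of 0.15. The bonds already present in the partners carry a C1-N8 bond order of 1.34, a C7-C2 bond order of 2.61 and an N8-C5 bond order of 1.40. Charge has moved as well: partner A has given up 0.17 e of charge at the transition state, and partner B has taken up 0.17 e of charge at the transition state. Progress can be put in percentages too. C1-C7 has made 20% of its change in bond order at the transition state, and C5-C2 has made 13% of its change in bond order. On average the two forming bonds stand at 16% of their change in bond order. The balance of the two comes out as a synchronicity of 0.79 at the transition state. The blind forecast that the transition state would be early holds: the transition state is early.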